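`[BH3-:6][NH3+:8].C/[N:5]=[CH:7]/c1cccc(F)c1>>[BH2:6][NH2:8].C[NH:5][CH2:7]c1cccc(F)c1`

`[BH3-:6][NH3+:8].C/[CH:7]=[N:5]/C>>[BH2:6][NH2:8].C[CH2:7][NH:5]C`

As drawn, from left to right, either reaction is a transfer of two hydrogens from an amine borane to an imine.

Same in both reactions: the amine borane `[BH3-:6][NH3+:8]`, with B6 bonded to N8, a formal negative charge on boron and a formal positive charge on nitrogen. H8 sits on N8 and H6 on B6. Also the same is the imine core, with C7 double-bonded to N5, one hydrogen on C7 and a methyl group on N5. Four bonds change as drawn, the same four in both members: H8-N5 and H6-C7 form, H8-N8 and B6-H6 break. N5 takes its hydrogen from nitrogen, and C7 takes its hydrogen from boron. C7-N5 drops to a single bond.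

The one changed group sits directly on C7, a reacting atom that gains a bond. In the 3-fluorophenyl member, C7 carries a benzene ring with fluorine meta to C7, so the fluorine itself is further off. In the methyl member, C7 carries a methyl group instead. Both members give the same boron product, `[BH2:6][NH2:8]`, with B6 and N8 still bonded and two hydrogens left on each. The other product is a secondary amine: `CNCc1cccc(F)c1` from the 3-fluorophenyl member and `CCNC` from the methyl member.

The level and the medium stay the same throughout: B3LYP-D3(BJ)/def2-SVP, in the gas phase; no structure is optimised anew for the other kind of energy: geometries and harmonic frequencies are those of B3LYP-D3(BJ)/def2-SVP; both members' barriers are counted from the separated molecules; at 1.0 kcal/mol or less a gap counts as too close to call; the free energies are for 298.15 K, each molecule taken as an ideal gas at 1 atm; the free energy, unlike the electronic energy, counts that two separate molecules give up free motion to reach one saddle point.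

The 3-fluorophenyl member's barrier stands at 6.9 kcal/mol and the methyl member's at 5.2 kcal/mol in electronic energy: the two lie 1.7 kcal/mol apart, and the methyl member has the lower barrier.

In free energy one finds a barrier of 16.0 kcal/mol for the 3-fluorophenyl member and of 14.9 kcal/mol for the methyl member: the methyl member has the lower one, by 1.1 kcal/mol.

Between electronic energy and free energy the two barriers move by +9.1 kcal/mol (the 3-fluorophenyl member) and +9.7 kcal/mol (the methyl member); the methyl member's barrier less the 3-fluorophenyl member's makes a gap of -1.7 kcal/mol before the change and of -1.1 kcal/mol after, a move of 0.6 kcal/mol.

Among 77 counted pairs that 79 reactions of the class form, the median size of a barrier's move is 10.5 kcal/mol, that of a gap's move 0.6 kcal/mol; 1.1 kcal/mol or less holds for eight of ten gaps; among the 45 pairs with a called gap in electronic energy the order is the same in free energy for 33, the other way round for none and too close to call for 12; this pair is among those counted.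

Where a further pair of the class comes in, the gap in free energy is usually found within 1.1 kcal/mol of the gap in electronic energy; the barriers themselves move at least twice as far: 10.5 kcal/mol in the median against 0.6 kcal/mol; what is counted is how the change of the kind of energy carries through a pair, not the error of the harmonic treatment.

For this pair the gap's move is 0.6 kcal/mol: within the 1.1 kcal/mol of eight in ten; the order of the two holds, with the methyl member the lower in electronic energy as in free energy.

How often such an estimate holds was counted on some computed cases of the class; for further cases it may hold less often.

Outside that comparison, on the same geometries, the more reliable ωB97M-V/def2-TZVP gives electronic barriers of 14.0 kcal/mol for the 3-fluorophenyl member and 12.7 kcal/mol for the methyl member.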